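The bonds at stake in `COC(=O)[C:6]1(C(=O)OC)[CH2:8][N:9]1c1ccncc1>>COC(=O)[C-:6](C(=O)OC)[N+:9](c1ccncc1)=[CH2:8]` are C6-C8, which breaks, and N9-C8, which rises to a double bond. The reactant, `COC(=O)[C:6]1(C(=O)OC)[CH2:8][N:9]1c1ccncc1`, contains a three-membered ring of C6, C8 and N9, and it carries no formal charge as drawn. C6 is a quaternary ring carbon bearing two methyl ester groups. C8 is the ring methylene, with its two hydrogens. N9 is the ring nitrogen, and its third substituent is a six-membered ring of five carbons and one nitrogen, joined through the carbon opposite that nitrogen. Cutting C6-C8 opens the three-membered ring, and the atoms C6, N9 and C8 remain as an open chain with N9 in the middle. The product is `[CH2:8]=[N+:9](c1ccncc1)[C-:6](C(=O)OC)C(=O)OC`. In it, C8 is a terminal methylene doubly bonded to N9, N9 bears a formal positive charge, and C6 bears a formal negative charge. The two formal charges stand on neighbouring atoms, and the molecule as a whole stays neutral. In the drawn structures, the lone pair on N9 becomes the second bond between N9 and C8, and the pair of C6-C8 becomes a lone pair on C6. Every ring atom keeps its substituents: C6 its two ester groups, C8 its two hydrogens, N9 its six-membered ring. No hydrogen moves and no atom is gained or lost, so the step is the isomerisation of a single molecule. Each ester group is drawn the same on both sides, and the nitrogen of the six-membered ring stays uncharged. What remains to ask is how high the saddle point between these two structures stands.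

Energies are electronic, at B3LYP-D3(BJ)/def2-SVP; the barrier is counted from the minimum at the reactant end of the path; each number in a solvent rests on single points at the gas-phase geometries and is set against the gas phase; 0.5 kcal/mol or less counts as about the same. The calculation finds for this ring opening a barrier of 29.1 kcal/mol in the gas phase. With the conductor-like model, acetonitrile lowers the barrier by 1.8 kcal/mol; toluene lowers it by 0.9 kcal/mol. With SMD, acetonitrile lowers the barrier by 0.9 kcal/mol; toluene lowers it by 0.3 kcal/mol: the second counts as about the same as in the gas phase. Between the conductor-like model and SMD the barrier differs most for acetonitrile: by 0.9 kcal/mol, SMD's being the higher. By charge is meant the IAO charge. The labelled atoms are C6, the ring carbon with the two ester groups, C8, the ring methylene, and N9, the ring nitrogen; at them C6-C8 breaks and N9-C8 rises to a double bond. At the transition state the labelled atoms bear 0.14 e less charge, signs aside, than at the reactant end of the path. Of every 100 steps computed alike whose labelled atoms bear over 0.10 e less charge, signs aside, at the transition state, acetonitrile in the conductor-like model lowers the barrier in 31, leaves it about the same in 35 and raises it in 34: this step is one of the 31 with the lower barrier; in SMD acetonitrile lowers this step's barrier.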